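Begin at the reactant end of the path, before any bond has started to change. You have one molecule in front of you, and the whole step runs inside it, from the left side to the right side of this scheme: `C[C:3](=O)[O:9]/[C:5](C)=[C:4](/c1ccncc1)[C:8](C(F)(F)F)=[O:2]>>C[C:3](=O)[O:2]/[C:8](C(F)(F)F)=[C:4](/c1ccncc1)[C:5](C)=[O:9]`. The step drawn here, read from left to right, is a 1,5-shift of an acyl group between the two oxygens of an enol ester of a 1,3-dicarbonyl compound.

What do you see on the left? Start with the acetyl group. Its carbonyl carbon, C3, carries a methyl group and its own carbonyl oxygen, and its third bond goes to O9. O9 is bonded in turn to C5, so this oxygen links the acetyl group to the enol carbon. C5 carries a methyl group and is joined to C4 by a double bond.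

And what sits on C4? There are two groups. One is a pyridine ring, a six-membered ring that is attached through the carbon opposite its nitrogen. The other is C8, a carbonyl carbon that carries a trifluoromethyl group and is joined to O2 by a double bond. So the reacting atoms form a chain: O9, C5, C4, C8, O2, with C3 on the O9 end of it.

Where does the acetyl group go? It goes to the other end of that chain. The new bond O2-C3 forms, and O9-C3 breaks. One bond forms and one breaks, and both of them are bonds to C3, which keeps its methyl group and its carbonyl oxygen throughout.

What happens to the chain between the two oxygens? Read it off the right side of the scheme. C5-O9 rises to a double bond, so C5 becomes a ketone carbon that still bears its methyl group. C4-C5 drops to a single bond. C8-C4 rises to a double bond, and O2-C8 drops to a single bond. C8 keeps its trifluoromethyl group and C4 keeps the pyridine ring.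

Compare the two ends, then. On the left, the acetyl group stands on the oxygen of the carbon with the methyl group. On the right, it stands on the oxygen of the carbon with the trifluoromethyl group. How far have O2-C3 and O9-C3 come at the saddle point?

Energies are electronic, at B3LYP-D3(BJ)/def2-SVP in the gas phase, counted from the minimum at the reactant end of the path; how far a bond has come means the share made of its change in Wiberg bond order between the path's two ends. The barrier comes to 13.2 kcal/mol, the reaction energy to +0.8 kcal/mol. The saddle point has O2-C3 at 1.77 Å (bond order 0.43) and O9-C3 at 1.78 Å (bond order 0.43). The 175 steps of its class, computed alike, have a median of 50% for how far the two forming and breaking bonds have come at the saddle point, and eight of ten lie between 49% and 51%; here it is 50% on the mean: this step lies at that median. Cut in two at their median reaction energy, +0.3 kcal/mol, these steps stand so: the half with the lower reaction energies has its saddle points at a median of 50%, the other half at 50%: within a point of each other: in this class the two halves do not part; this step is of the half with the higher reaction energies. Three classes computed alike, in the order of their median reaction energies, each with that median and with the median of how far the bonds have come at its saddle points: 32 steps of the kind an uncatalysed four-centre hydrosilylation of a carbonyl group: -36.1 kcal/mol, 42%; 53 steps of the kind a transfer of two hydrogens from an amine borane to an imine: -19.8 kcal/mol, 38%; this step's own class, 175 steps: +0.3 kcal/mol, 50%. Eight of ten or more of the steps of this step's class keep within one point of its median; allow for as much on a next step of the class.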